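Which bonds change in the step `C[C:6](C)=[CH2:1].C[NH:2][CH2:3]C>>C/[N:2]=[CH:3]/C.C[CH:6](C)[CH3:1]`, how far is its barrier corrected, and what margin belongs on a further step of its class? The bonds change in a ring of six reacting atoms at the saddle point: C6, C1, H2, N2, C3 and H3. Two carbon-hydrogen bonds form, a carbon-hydrogen bond breaks, a hydrogen-nitrogen bond breaks, a carbon-nitrogen single bond becomes a double bond and a carbon-carbon double bond becomes a single bond: this step and the other members of its class, steps that start from two molecules, taken from a public data set and computed anew, share this pattern of bonds. In the steps of one class the same bonds change and the same ones share an atom; the members have at most 10 non-hydrogen atoms.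

One molecule is isobutene, an alkene whose double bond joins the methylene end C1 to C6, and C6 bears two methyl groups. The other is ethylmethylamine, a secondary amine: N2 bears a methyl group, the hydrogen H2 and the ethyl carbon C3, and C3 bears a methyl group, the hydrogen H3 and one further hydrogen. The amine supplies both hydrogens that the alkene takes up. The H2-N2 bond breaks and C1-H2 forms. The H3-C3 bond breaks and C6-H3 forms. C3-N2 rises to a double bond, and C6-C1 drops to a single bond. In the imine, N2 now bears its methyl group and C3, and C3 bears a methyl group and one hydrogen, the two methyl groups drawn trans across the new double bond. In isobutane, C1 is a methyl group holding the former H2, and C6 bears the former H3, C1 and its two original methyl groups.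

B3LYP-D3(BJ)/def2-SVP, gas phase, for energies, geometries and harmonic frequencies alike; in this class two molecules meet at the saddle point, and both barriers count from the separated molecules. The energy that vibrations keep at absolute zero, the zero-point energy, differs between starting point and saddle point: that difference is added to the electronic barrier. In electronic energy the barrier is 34.9 kcal/mol, with zero-point energy 30.6 kcal/mol: this step's correction comes to -4.3 kcal/mol. 51 steps counted for the class: a median correction of -3.2 kcal/mol, four in five between -3.7 kcal/mol and -2.8 kcal/mol; this step's correction lies under that range. A margin of 0.5 kcal/mol around the electronic barrier less 3.2 kcal/mol took in at least four in five of these steps: keep it for a further step. Here: 34.9 kcal/mol less 3.2 kcal/mol leaves 31.7 kcal/mol, against 30.6 kcal/mol computed: 1.1 kcal/mol apart, outside the margin. With the geometries unchanged, a better level, ωB97M-V/def2-TZVP, gives this step an electronic barrier of 44.0 kcal/mol.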